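Let us write the step on the board and look at it for a while: `Brc1ccc([C@@H:1]([CH3:9])[O:8][CH:6]=[O:5])cc1>>Brc1ccc([CH:1]=[CH2:9])cc1.[O:8]=[CH:6][OH:5]`. At first sight the forecaster reasoned that O5 would reach across to H9 on the methyl carbon C9, while C1-O8 would open.

The step drawn here, read from left to right, is an ester pyrolysis (syn elimination of an acid from a carboxylic or carbonic ester).

Let us read the drawing slowly. C1 carries the para-bromophenyl ring, the methyl carbon C9 and the oxygen O8. O8 is joined to C6, and C6 carries the carbonyl oxygen O5. On the right of the arrow we have two molecules, the alkene `[CH2:9]=[CH:1]c1ccc(Br)cc1` and the acid `[O:8]=[CH:6][OH:5]`. One bond forms, H9-O5, and two break, H9-C9 and C1-O8. C9-C1 rises to a double bond, O8-C6 rises to a double bond, and C6-O5 drops to a single bond.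

What did the forecaster make of this? The forecaster reasoned that C1 would carry a partial positive charge as C1-O8 stretched. It reasoned that the para-bromophenyl ring should stabilise that charge, and it thought that the bromine should temper this help a little. To the forecaster the methyl hydrogen would offer no extra help in the transfer. The forecaster judged that O5 of a formate would be somewhat less basic than in an acetate, and it reasoned that this should raise the barrier slightly. The forecaster concluded that the ring should bring the barrier somewhat below that of a simple primary alkyl ester.

The forecaster then turned to the geometry. The forecaster expected the hydrogen to stand roughly midway in its transfer, with H9-C9 stretched past its normal length and H9-O5 still incomplete. It thought that H9 would stand a little closer to O5 than to C9 because the cleavage of C1-O8 should lead. The forecaster concluded that the transition state would be central.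

Now we turn to the calculation. Before we quote any energy, we fix the convention: what follows is free energy (harmonic, 1 atm) at ωB97M-V/def2-TZVP on geometries from B3LYP-D3(BJ)/def2-SVP in the gas phase wherever nothing else is named, with each barrier counted from the minimum at the reactant end of the path.

How high is the climb? The calculation gives a barrier in free energy (harmonic, 1 atm) above the minimum at the reactant end of the path at ωB97M-V/def2-TZVP//B3LYP-D3(BJ)/def2-SVP in the gas phase that comes to 41.8 kcal/mol. The blind forecast of 42.0 kcal/mol for the barrier in free energy (harmonic, 1 atm) above the minimum at the reactant end of the path at ωB97M-V/def2-TZVP//B3LYP-D3(BJ)/def2-SVP in the gas phase came out 0.2 kcal/mol too high, which counts as a hit. For the step as a whole we have a reaction energy of 5.7 kcal/mol in free energy (harmonic, 1 atm) between the minima at the two ends of the path at ωB97M-V/def2-TZVP//B3LYP-D3(BJ)/def2-SVP in the gas phase.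

Let us follow the hydrogen in transit. The optimised structures take us from H9-C9 at 1.10 Å at the reactant end of the path to H9-C9 at 1.25 Å at the transition state. The forecast of 1.35 Å for H9-C9 came out 0.10 Å too long, which counts as a hit. Now we look from the other end of its journey. There we have H9-O5 at 0.98 Å at the product end of the path, and then H9-O5 at 1.41 Å at the transition state. The forecast of 1.25 Å for H9-O5 came out 0.16 Å too short.

What about the carbon-oxygen bond that breaks? We go from C1-O8 at 1.46 Å at the reactant end of the path to C1-O8 at 2.19 Å at the transition state. At the transition state the reacting atoms form a ring of six atoms. Inside that ring we read an angle H9-C9-C1-O8 of -8° at the transition state.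

Lengths are one view of the bonds, and bond orders are another, so we fix their meaning: bond orders are Wiberg bond orders in the IAO basis and charges are IAO charges, at B3LYP-D3(BJ)/def2-SVP. For the bond that forms, we write down an H9-O5 bond order of 0.29 at the transition state. Of the two bonds that break, the bond order of C1-O8 at the transition state, 0.25, is smaller than that of H9-C9, 0.55. Around the ring the calculation has a C9-C1 bond order of 1.30 at the transition state, an O8-C6 bond order of 1.50 and a C6-O5 bond order of 1.46.

How far has each bond come? H9-O5 stands at 36% of its change in bond order, and H9-C9 stands at 43% of its change in bond order. C1-O8 stands at 72% of its change in bond order. C1-O8 is further along than H9-C9 at the transition state, and at the transition state, H9-O5 is less advanced than C1-O8. The three forming and breaking bonds have made 51% of their change in bond order on average at the transition state, with a synchronicity of 0.79 at the transition state. The path has a single stage.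

Where, then, does the transition state stand on that path? The blind forecast that the transition state would be central holds: the transition state is central.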